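The reaction `C=C1N[C:1](=C)[CH:4]1[CH2:5][CH:8]=O>>C=C(N[C:1](=C)[CH:8]=O)[CH:4]=[CH2:5]` has one bond to make, C1-C8, and two to break, C1-C4 and C8-C5. Its class: steps of two public data sets, computed anew, in which bonds between the same elements form, break and change their order in the same pattern. The reactant is a four-membered ring of one nitrogen and three carbon atoms. The nitrogen carries a hydrogen atom and is bonded to two ring carbons, each of which bears an exocyclic methylene group through a carbon-carbon double bond. One of these two carbons is C1, and the other has no label. C4 is the third ring carbon, lying between them; it carries one hydrogen atom and the side chain. That chain starts at C5, a methylene carbon, and ends at C8, the carbon of an aldehyde group, which bears one hydrogen atom and a double bond to oxygen. C1 bears no hydrogen atom: its bonds go to the nitrogen, to C4 and, doubly, to its methylene carbon. In the step, C1-C4 breaks and the four-membered ring opens. C8-C5 breaks and C1-C8 forms in the same step, and the aldehyde group passes from C5 to C1. C4-C5 rises to a double bond. The product `[CH2:5]=[CH:4]C(=C)N[C:1](=C)[CH:8]=O` is an open chain: C1 now bears the aldehyde group, and C4 and C5 are a vinyl group on the unlabelled carbon, which with its methylene group makes a diene. C4 and C5 keep their hydrogen atoms, one and two, and C8 keeps its own. The two carbon-nitrogen bonds, the carbon-oxygen double bond and both exocyclic double bonds are drawn unchanged on the two sides. Electronic energies in the gas phase, barriers from the minimum at the reactant end of the path; both levels on geometries from B3LYP-D3(BJ)/def2-SVP. This step's barrier reads 71.7 kcal/mol at M06-2X/def2-TZVP and 72.9 kcal/mol at ωB97M-V/def2-TZVP, a move by +1.2 kcal/mol. That move has a median of +0.6 kcal/mol in its class (413 steps computed alike) and runs from -0.9 kcal/mol to +1.7 kcal/mol in eight of ten: this step lies inside that span. For a next step of this class computed alike: add the class's median to the barrier at M06-2X/def2-TZVP and allow for 1.5 kcal/mol: in eight of ten or more of these steps the sum lay that near the barrier at ωB97M-V/def2-TZVP. For this step too the sum came within the allowance: 72.3 kcal/mol, 0.6 kcal/mol from its barrier at ωB97M-V/def2-TZVP; taken as it is, the barrier at M06-2X/def2-TZVP misses that at ωB97M-V/def2-TZVP by 1.2 kcal/mol; this step is one of the 413 steps counted.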